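Take the drawing first: `Fc1cc(N=C2NCCN2)c[c:1]c1N(C(=O)c1ccc(cc1)N=C1NCCN1)C[CH:3]=[CH2:6]>>c1(ccc(cc1)C(=O)N1c2c(cc(c[c:1]2[C@@H:3](C1)[CH2:6])N=C1NCCN1)F)N=C1NCCN1`. C1 is a ring carbon carrying the unpaired electron, next to the ring carbon that holds the amide nitrogen. That nitrogen also bears the allyl group, with one methylene linking it to C3, the inner alkene carbon, and C6 as the methylene end. The same ring carries fluorine on the other side of the nitrogen-bearing carbon and a cyclic guanidine group two positions from C1. C3-C1 forms, and C6-C3 becomes a single bond, which leaves the unpaired electron on C6. The step is a closure of a five-membered ring by an aryl radical onto an allyl group.

From these structures one would expect a highly reactive radical in a localized in-plane orbital. The forecaster reasoned that a strong sigma bond would form at the expense of an alkene pi bond, and it concluded that the transition state would be early. It reasoned that the electronic barrier for this addition should be small and that freezing the allyl rotors should cost a little free energy. With an early transition state, the forming C3-C1 bond should be long, though the short tether might limit that.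

The double bond of the reactant shows C6-C3 measuring 1.32 Å at the reactant end of the path. The calculated transition state has C3-C1 measuring 2.26 Å in the transition state and a C6-C3 distance of 1.35 Å in the transition state. The guess of 2.25 Å for C3-C1 was 0.01 Å too short. The product has C3-C1 measuring 1.53 Å at the end of the path and a C6-C3 distance of 1.48 Å at the path's end.

Throughout, barriers count from the minimum at the start of the path, as gas-phase free energy (low modes treated after Grimme, 298 K, 1 atm). OrbMol v2 (a neural network potential) provided both energies and geometries. For this closure the computation shows a 7.5 kcal/mol barrier. As for the height of the step, the blind guess of 7.0 kcal/mol for the barrier proved 0.5 kcal/mol too low. For the whole step the calculation finds a -26.1 kcal/mol reaction energy from the first minimum to the last. The path was traced from a single starting conformer. The potential mimics ωB97M-V in def2-TZVPD.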